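`[cH:6]1c(C(C)(C)C)sc([c:1]1[C:5](=[O:2])[N:3]1[CH2:4]CNS(=O)(=O)C[CH2:7]1)NC(Nc1cccc2ccccc12)=O`

The part that moves is C5-N3, the bond from the carbonyl carbon on a thiophene ring to the nitrogen of a ring that also holds a sulfonamide: `[cH:6]1c(C(C)(C)C)sc([c:1]1[C:5](=[O:2])[N:3]1[CH2:4]CNS(=O)(=O)C[CH2:7]1)NC(Nc1cccc2ccccc12)=O`. What happens here is a rotation about the carbon-nitrogen bond in a tertiary amide. O2 sits on C5, the methylene carbons C4 and C7 flank N3, and a urea group occupies the thiophene carbon beside C1. OrbMol v2 (a neural network potential) provided the structures and energies.

A blind forecast, made from the drawing, the kind of step and a note on the starting form, with no number in hand, began from the nitrogen's donation into the carbonyl, which the turn had to break. The forecaster took the barrier to be the loss of that donation, adjusted by the neighbours: the thiophene competed weakly for the carbonyl and the sulfonyl group withdrew a little from N3, and both trimmed it. Against these, the forecaster reasoned that the urea hydrogen would bond to O2, polarise the carbonyl and hold the amide more firmly, while the crowded position kept the amide turned away from the thiophene and the ring's competition in check. A figure was then set for the gas phase, where nothing around the molecule eased the polar starting form. The end forms seemed to differ only in which methylene, C7 or C4, lay near O2, and as both were methylenes the forecaster judged the gap tiny, leaning slightly uphill on ring pucker and sulfonyl electrostatics. At the saddle point the forecaster pictured the nitrogen going pyramidal and the bond stretching as it lost its double-bond character.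

The measure is gas-phase electronic energy, from the starting form, except where stated. The computation yields a climb of 10.5 kcal/mol in electronic energy to the saddle point and 10.5 kcal/mol as the free energy of activation at 298 K and one atmosphere (low modes treated after Grimme). The path started from a single starting conformer. Counted from the start, the final form is 1.5 kcal/mol higher in electronic energy; in free energy at 298 K, end minus start is 1.5 kcal/mol. The profile also holds 9.0 kcal/mol in electronic energy for the reverse step.

The side of O2 is held by C7 at the outset and by C4 at the finish. Along the path, the torsion angle O2-C5-N3-C4 reads 66° at the top, against about 165° at the outset and about 10° at the finish, and the torsion angle O2-C5-N3-C7 passes from about -5° through -67° at the top to about -150°. At the top both groups on N3 lean toward O2, one on each face of the carbonyl plane. Just one of the two paths over the top was followed. C5-N3 runs from 1.37 Å at the outset to 1.44 Å at the top and to 1.38 Å at the finish. The sum of the three bond angles at N3 is 359° at the outset, about 340° at the top and 357° at the finish. The group joined through C1-C5 turns as well: the twist about C1-C5 (zero when flat) reads about 0° at the top, against about 35° at the outset and about 35° at the finish. C5-C1 passes from 1.47 Å through 1.44 Å at the top to 1.47 Å. OrbMol v2 approximates ωB97M-V with def2-TZVPD.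

Forecast and calculation can now be set side by side. The guess for the barrier in electronic energy, 15.0 kcal/mol, was 4.5 kcal/mol too high. For the end minus the start in electronic energy the guess came to 0.3 kcal/mol, 1.2 kcal/mol too low. The guess of 1.44 Å for the axis at the transition state met the computed value.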